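`CO[B:5](OC)[CH2:1]/[CH:7]=[CH:8]/OC(C)C`

As drawn, boron B5 carries two methoxy groups and is bonded to the methylene carbon C1. C1 is joined to C7, C7 is double-bonded to C8, and C8 bears an isopropoxy group through its oxygen. The step reads `CO[B:5](OC)[CH2:1]/[CH:7]=[CH:8]/OC(C)C>>CO[B:5](OC)[C@@H:8](OC(C)C)[CH:7]=[CH2:1]`. As drawn, from left to right, this step is a 1,3-borotropic shift of an allylboron compound. In the drawn product, B5 sits on C8, which keeps the isopropoxy group, and C1 has become a terminal methylene carbon. The new bond is B5-C8, and B5-C1 breaks. C7-C8 drops to a single bond. C1-C7 rises to a double bond.

From these structures one would expect a single cyclic arrangement in which B5, C1, C7 and C8 all take part. The forecaster reasoned that the two methoxy groups would make boron a weaker acceptor and raise the cost of that cyclic transition state. The isopropoxy group on C8 should strengthen the donation from the alkene into boron and pull the barrier back down. The forecaster judged that these two influences would balance. The oxygen beside the new bond in the product might stabilize the boron, and that should leave the step roughly thermoneutral or slightly downhill. The forecaster inferred that the transition state would be central. The forecaster concluded that the two bonds would change together in one compact ring. The energy should show a single smooth rise and fall, with no plateau like an intermediate.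

The calculation follows this step from the reactant end of the path to the product end. Here the level is B3LYP-D3(BJ)/def2-SVP in the gas phase, energies are told in electronic energy and a barrier is measured from the minimum at the reactant end of the path, save where something else is named. The bond orders are of Wiberg's kind, in the IAO basis and the charges are IAO charges. Take the two bonds at B5: 25% of the way along the stretch of the path in which the bonds change, the electronic energy at B3LYP-D3(BJ)/def2-SVP in the gas phase lies 26.5 kcal/mol above the minimum at the reactant end of the path; B5-C8 measures 2.28 Å (bond order 0.16), B5-C1 measures 1.60 Å (0.87).

Where along this stretch does the saddle point lie? The transition state is reached at 56% of the stretch of the path in which the bonds change. The blind forecast that the transition state would be central holds: judged by how far the bond changes have come at the transition state, 52% on average (under 40% early, over 60% late), the transition state is central; the per cent of the stretch says where it lies on the way, which is another measure.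

How high is that saddle point? The calculation gives a 39.4 kcal/mol barrier at ωB97M-V/def2-TZVP//B3LYP-D3(BJ)/def2-SVP in the gas phase, in electronic energy, above the minimum at the reactant end of the path. Beside it stands a 40.2 kcal/mol barrier at B3LYP-D3(BJ)/def2-SVP in the gas phase, in electronic energy, above the minimum at the reactant end of the path. The blind forecast of 26.0 kcal/mol for the barrier in electronic energy above the minimum at the reactant end of the path at B3LYP-D3(BJ)/def2-SVP in the gas phase turned out 14.2 kcal/mol too low.

How far along are B5-C8 and B5-C1 at the transition state? B5-C8 and B5-C1 are about equally far along at the transition state. B5-C8 is half changed at 53% of the stretch of the path in which the bonds change, and B5-C1 is half changed at 56% of that stretch. On the timing, the blind forecast that the two bonds would change together along the path is left without a verdict here. For the profile as a whole, the forecast that the path would run in one stage holds: the path runs in one stage.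

The atom to look at next is B5, in its bonds to C8 and C1: 98% of the way along the stretch of the path in which the bonds change, the electronic energy at B3LYP-D3(BJ)/def2-SVP in the gas phase lies 16.2 kcal/mol above the minimum at the reactant end of the path; B5-C8 measures 1.60 Å (bond order 0.88), B5-C1 measures 2.58 Å (0.07). At 98% of that stretch the path is not yet at its end: the energy there lies 12.7 kcal/mol above the minimum at the product end of the path. The step carries a 3.5 kcal/mol reaction energy at B3LYP-D3(BJ)/def2-SVP in the gas phase, in electronic energy, between the minima at the two ends of the path. At this level the step is uphill, so its reaction energy lies above the blind forecast of roughly thermoneutral or slightly downhill.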